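Student: In `C[NH:3][C:5]#N.C/[CH:2]=[C:9](\C)N>>C[CH:2]([C:5]#N)[C:9](C)(N)[NH:3]C`, which bonds have to be made and broken, and how far does the barrier of this step depend on the kind of calculation?

Tutor: C5-C2 and N3-C9 have to be made, N3-C5 has to be broken, and C9-C2 drops to a single bond. In this step a carbon-carbon bond forms, a carbon-nitrogen bond forms, a carbon-nitrogen bond breaks and a carbon-carbon double bond becomes a single bond; the steps of its class, steps that start from two molecules, taken from a public data set and computed anew, all share this pattern of bonds between the same elements. The sorting looks at the changing bonds and at which of them share an atom, at nothing beyond in the molecules; the members hold up to 10 non-hydrogen atoms.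

One molecule is a cyanamide: N3 carries a methyl group and a hydrogen, and its third bond goes to C5, the carbon of a cyano group. The other is an enamine: C2 bears a methyl group and a hydrogen, C9 bears a methyl group and an amino group, and a double bond joins the two. At the saddle point the reacting atoms C2, C5, N3 and C9 form a ring of four atoms, with N3 and C5 from the cyanamide and C2 and C9 from the enamine. In the single product, C2 bears the cyano group beside its methyl group and hydrogen, and C9 has four single bonds: to its methyl group, to its amino group, to C2 and to N3, now the nitrogen of a methylamino group.

Electronic energies in the gas phase, barriers from the separated molecules; both levels on geometries from B3LYP-D3(BJ)/def2-SVP. At B3LYP/def2-SVP this step's barrier is 42.7 kcal/mol, at B3LYP-D3(BJ)/def2-SVP 34.8 kcal/mol: a move by -7.9 kcal/mol. Among the 217 steps of its class computed alike the median move is -7.1 kcal/mol; between -9.3 kcal/mol and -5.9 kcal/mol lie eight of ten: this step lies inside that span. What carries over to a next step computed alike is the barrier at B3LYP/def2-SVP plus the class's median, with an allowance of 2.2 kcal/mol, as an estimate of the barrier at B3LYP-D3(BJ)/def2-SVP: eight of ten or more of the counted steps lay inside. Taken as it is, this step's barrier at B3LYP/def2-SVP misses the one at B3LYP-D3(BJ)/def2-SVP by 7.9 kcal/mol; with the median added it reads 35.6 kcal/mol and misses by 0.8 kcal/mol: within the allowance. This step belongs to the 217 steps counted.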